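`CCC[N+:6]([BH-:7](C)C)=[CH2:5]`

On the left, N6 carries a propyl group, is doubly bonded to C5, a methylene end, and is singly bonded to B7, which bears two methyl groups and H7: `CCC[N+:6]([BH-:7](C)C)=[CH2:5]>>CCC[N:6]([B:7](C)C)[CH3:5]`. As drawn, from left to right, this step is a hydride shift from boron to carbon in the Lewis adduct of a borane and an imine. The step starts from the Lewis adduct of the borane and the imine, and the B-N bond stays; the saddle point and the path are computed here for that adduct alone, in the gas phase. The left-hand molecule has formal charges on two neighbouring atoms, plus on N6 and minus on B7. Boron has four substituents there: N6, two methyl carbons and H7. H7 passes from B7 to C5: B7-H7 breaks and H7-C5 forms. C5-N6 drops to a single bond. C5 now has three hydrogens and is a methyl group on N6. B7 has three substituents, and the right-hand molecule carries no formal charges. All barriers rest on electronic energies from B3LYP-D3(BJ)/def2-SVP; barriers are heights above the reactant at its lowest located minimum; nothing was optimised in a solvent model: the gas-phase geometries are kept, and the energy in such a model is computed on them as they are. In the gas phase this step's barrier is 28.1 kcal/mol; in a conductor-like polarizable continuum model of acetonitrile it is 30.7 kcal/mol; that makes a shift of +2.6 kcal/mol. Among the steps counted for the class, 108 in all, this change of medium moves the barrier by +2.7 kcal/mol in the median; +1.9 kcal/mol to +3.3 kcal/mol covers eight of ten steps; this step is one of the counted; it lies within that span. As for a further step of this class, its barrier in the gas phase plus 2.7 kcal/mol stands for the one in the conductor-like model of acetonitrile, in most cases within 0.8 kcal/mol, the span's greatest distance from the median; the margin is on the shift alone, not on how true the continuum model is. Taking this step as the case, 28.1 kcal/mol plus 2.7 kcal/mol is 30.8 kcal/mol; in the conductor-like model of acetonitrile the calculation finds 30.7 kcal/mol; the two lie 0.1 kcal/mol apart, inside the margin; the barrier in the gas phase, left as it is, lies 2.6 kcal/mol from the value computed in the conductor-like model of acetonitrile.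

How often such an estimate holds was counted on some computed cases of the class; for further cases it may hold less often.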